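Student: how high is the barrier when this peroxy acid adds across the butene, and what does the transition state look like?

Let us begin with what the forecaster could see, and what not. It saw the two drawn molecules, the product, and the list of bonds that change. It saw no energy, no length and no bond order of the calculation. The whole step is `N[C:3](=O)[O:5]O.C/[CH:8]=[CH:1]/C>>C[C@H:8]([C:3](N)=O)[C@H:1](C)[O:5]O`. To keep the names straight, partner A is `N[C:3](=O)[O:5]O`, which bears C3 and O5, and partner B is `C/[CH:8]=[CH:1]/C`, which bears C1 and C8. From the drawings alone anyone can read the task. C3 is the carbonyl carbon, bonded to an amino group, to the carbonyl oxygen and to O5. O5 is the inner oxygen of the peroxide unit and carries the hydroxyl oxygen. In the product C3 is bonded to C8 and O5 is bonded to C1. The bond C3-O5 breaks, and the oxygen-oxygen bond is drawn the same on both sides. The reacting atoms C3, O5, C1 and C8 make a ring of four atoms at the transition state.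

Now the reasoning of the forecaster. The forecaster reasoned that adding a single bond across a double bond through four centres is intrinsically difficult. It reasoned that the orbitals could not align for all the changes at once, so that bond breaking would have to be paid for in advance of any compensation from the new bonds. The forecaster thought that the carbonyl carbon would be a poor partner for making a carbon-carbon bond, and that donation from the amide nitrogen would make it even less electrophilic. The forecaster argued that the peroxide bond stays intact, so that no weak bond would break to help. A barrier above the range of ordinary pericyclic steps was therefore expected. On geometry, the forecaster assumed that the carbon-oxygen bond would have to loosen to let the carbonyl carbon swing toward the alkene, so that this bond should be stretched at the saddle point. The new carbon-carbon bond was expected to be still long there. With one bond breaking and the other only partly made, the forecaster judged that the transition state would sit midway between the two ends.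

Then the calculation, starting with geometry. The optimised saddle point has a single imaginary frequency of 616i cm-1, and the path runs in one stage. Take the carbon-carbon contact of the ring. The structure shows C8-C3 measuring 1.93 Å at the transition state, against C8-C3 measuring 1.53 Å at the product end of the path. The blind forecast of 2.10 Å for C8-C3 at the transition state came out 0.17 Å too long. Turn next to the bond that has to go. It starts as C3-O5 measuring 1.36 Å at the reactant end of the path and appears as C3-O5 measuring 1.61 Å at the transition state. For this length, the forecast of 1.90 Å for C3-O5 came out 0.29 Å too long. The remaining contact of the ring is C1-O5 measuring 2.01 Å.

How far have the bonds come? A convention is needed here: by bond order is meant the Wiberg bond order in the IAO basis, by charge the IAO charge, at B3LYP-D3(BJ)/def2-SVP. On that scale C8-C3 has made 50% of its change in bond order at the transition state, and C3-O5 has made 39% of its change in bond order. For the carbon-oxygen contact to the alkene, C1-O5 has made 33% of its change in bond order. Over the set, the three forming and breaking bonds have made 41% of their change in bond order on average. As to where the saddle point lies along the path, the blind forecast that the transition state would be central holds: the saddle point is central.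

Finally the energies, and again a convention: the level is ωB97M-V/def2-TZVP//B3LYP-D3(BJ)/def2-SVP in the gas phase and the energies are given in electronic energy, unless something else is named; a barrier is counted from the complex of the two partners. A look at what each molecule pays comes from splitting a barrier into parts: the 46.0 kcal/mol of electronic energy to distort partner A, the 13.9 kcal/mol of electronic energy to distort partner B and the electronic interaction energy of -10.5 kcal/mol between them add up to the barrier of 49.4 kcal/mol in electronic energy above the separated molecules at B3LYP-D3(BJ)/def2-SVP in the gas phase. The end of the path is reached with a reaction energy in electronic energy between the minima at the two ends of the path at ωB97M-V/def2-TZVP//B3LYP-D3(BJ)/def2-SVP in the gas phase that comes to -10.2 kcal/mol. Your question about the height is answered by a barrier in electronic energy above the complex of the two partners at ωB97M-V/def2-TZVP//B3LYP-D3(BJ)/def2-SVP in the gas phase that comes to 59.0 kcal/mol. The blind forecast of 45.0 kcal/mol for the barrier in electronic energy above the complex of the two partners at ωB97M-V/def2-TZVP//B3LYP-D3(BJ)/def2-SVP in the gas phase came out 14.0 kcal/mol too low.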